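`C[C:5](C)=[CH:2][N:4]=[C:6]=O`

Two bonds have to be made in this step: C2-C6 forms and C5-N4 forms. No bond is broken outright. The starting molecule is `C[C:5](C)=[CH:2][N:4]=[C:6]=O`, an open chain in which C5 carries two methyl groups and is doubly bonded to C2, C2 is singly bonded to N4, and N4 is doubly bonded to C6, which in turn is doubly bonded to oxygen.

What does the chain turn into? The product is `C[C:5]1(C)[N:4]2[C:6](=O)[CH:2]21`. C2 and N4 are already neighbours, so each new bond closes a ring of three atoms across that link. One small ring holds C5, C2 and N4, the other holds C2, N4 and C6, and they share the bond between C2 and N4. The carbonyl oxygen stays on C6 and the two methyl groups stay on C5.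

What happens to the double bonds as drawn? C5-C2 drops to a single bond, and N4-C6 drops to a single bond.

What does the saddle point look like? There the reacting atoms C5, C2, C6 and N4 form a ring of four atoms. The saddle point and the minima on both sides of it were optimised at B3LYP-D3(BJ)/def2-SVP, and every other level named below is a single point on those structures.

How are the energies counted? The convention is this: unless something else is named, an energy here is an electronic energy at B3LYP-D3(BJ)/def2-SVP in the gas phase, and a barrier is counted from the minimum at the reactant end of the path.

How high is the climb at the level of the geometries, and where does the path end? The calculation gives a barrier of 72.6 kcal/mol in electronic energy above the minimum at the reactant end of the path at B3LYP-D3(BJ)/def2-SVP in the gas phase. For the far end of the path it gives a reaction energy of 51.4 kcal/mol in electronic energy between the minima at the two ends of the path at B3LYP-D3(BJ)/def2-SVP in the gas phase.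

What is left when the dispersion term is taken away? The calculation then gives a barrier of 73.2 kcal/mol in electronic energy above the minimum at the reactant end of the path at B3LYP/def2-SVP//B3LYP-D3(BJ)/def2-SVP in the gas phase. Put as a shift, at B3LYP-D3(BJ)/def2-SVP, in electronic energy, the D3(BJ) dispersion term moves the barrier, counted from the minimum at the reactant end of the path, by 0.5 kcal/mol, which counts as about the same. The two minima are then separated by a reaction energy of 51.5 kcal/mol in electronic energy between the minima at the two ends of the path at B3LYP/def2-SVP//B3LYP-D3(BJ)/def2-SVP in the gas phase.

How does the number move at the next level? The calculation gives a barrier of 68.0 kcal/mol in electronic energy above the minimum at the reactant end of the path at M06-2X/def2-TZVP//B3LYP-D3(BJ)/def2-SVP in the gas phase. Against the level of the geometries, in electronic energy in the gas phase, the change from B3LYP-D3(BJ)/def2-SVP to M06-2X/def2-TZVP//B3LYP-D3(BJ)/def2-SVP lowers the barrier, counted from the minimum at the reactant end of the path, by 4.6 kcal/mol. For the step as a whole it gives a reaction energy of 43.8 kcal/mol in electronic energy between the minima at the two ends of the path at M06-2X/def2-TZVP//B3LYP-D3(BJ)/def2-SVP in the gas phase.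

And at the remaining level? The calculation gives a barrier of 65.7 kcal/mol in electronic energy above the minimum at the reactant end of the path at ωB97M-V/def2-TZVP//B3LYP-D3(BJ)/def2-SVP in the gas phase. For the two ends of the path it gives a reaction energy of 43.2 kcal/mol in electronic energy between the minima at the two ends of the path at ωB97M-V/def2-TZVP//B3LYP-D3(BJ)/def2-SVP in the gas phase. Against the level of the geometries, in electronic energy in the gas phase, the change from B3LYP-D3(BJ)/def2-SVP to ωB97M-V/def2-TZVP//B3LYP-D3(BJ)/def2-SVP lowers the barrier, counted from the minimum at the reactant end of the path, by 6.9 kcal/mol.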